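A: What can be said about this barrier before anything is computed for this molecule? Let us begin with the drawing. The reactant is `CC[C:8](/C=[CH:7]\[C:2](=O)[NH2:4])=[O:6]`, a chain with a ketone at C8 and a primary amide at C2, joined through a carbon-carbon double bond.

B: And the products?

A: They are `CC[C:8]1([OH:6])C=[CH:7]1` and `[NH:4]=[C:2]=O`. Read bond by bond: C8-C7 forms, so a three-membered carbon ring closes. O6-H4 forms, which turns the ketone oxygen into a hydroxyl oxygen. C2-C7 breaks, which sets the amide carbon free from the chain. N4-H4 breaks, which takes one hydrogen from the nitrogen.

B: The drawn bond orders move too?

A: C8-O6 drops to a single bond, and C2-N4 rises to a double bond. At the transition state the reacting atoms form a ring of six.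

B: Then we need relatives to lean on. By what are they one group, and how many are counted?

A: Both points can be told exactly.

The members of the class share this much: C8-C7 and O6-H4 form, C2-C7 and N4-H4 break, and C2-N4 and C8-O6 change their bond order, from one reactant molecule, in the RGD1 data set, computed anew at B3LYP-D3(BJ)/def2-SVP. Nothing else is shared by rule. The numbers of the class are counted over 47 of the reactions of this class from the RGD1 data set that we have computed anew, each with a path of our own that joins its two ends.

B: Before I trust a number from such a set, how close does it come for its own entries? And in which kind of energy do we speak?

A: On the convention: unless something else is named, an energy here is an electronic energy at ωB97M-V/def2-TZVP on geometries from B3LYP-D3(BJ)/def2-SVP in the gas phase, and a barrier is counted from the minimum at the reactant end of the path. The test over the set yields a mean absolute error of 12.1 kcal/mol for the card's own estimate of the barrier in electronic energy (the median of the other members), each member left out in turn.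

B: Now the anchor itself.

A: The set has a median barrier of the class of 69.4 kcal/mol in electronic energy above the minimum at the reactant end of the path.

B: What does that give for our molecule, when it is kept out of the count?

A: For this case, the class card's estimate of 69.3 kcal/mol for the barrier in electronic energy above the minimum at the reactant end of the path at ωB97M-V/def2-TZVP//B3LYP-D3(BJ)/def2-SVP in the gas phase, made without this reaction, came out 20.6 kcal/mol too low.

B: Give me the molecule's own energies in full.

A: The path search for this reaction ends with a barrier of 89.9 kcal/mol in electronic energy above the minimum at the reactant end of the path at ωB97M-V/def2-TZVP//B3LYP-D3(BJ)/def2-SVP in the gas phase. Across the step the calculation finds a reaction energy of 55.3 kcal/mol in electronic energy between the minima at the two ends of the path at ωB97M-V/def2-TZVP//B3LYP-D3(BJ)/def2-SVP in the gas phase.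

B: Where on the path does the saddle point lie?

A: For that, one definition: by bond order is meant the Wiberg bond order in the IAO basis, at B3LYP-D3(BJ)/def2-SVP. By that count, the transition state is late.

B: Then the lengths. Start with the two carbon-carbon bonds. What does the set offer for them?

A: Among its transition states there is a 10th-percentile C8-C7 length of 1.75 Å at the transition states of the class and a median C2-C7 length of 2.38 Å. For the ring-closing bond, the class card's estimate of 1.99 Å for C8-C7 at the transition state, made without this reaction, came out 0.13 Å too long. For the bond to the amide carbon, the class card's estimate of 2.39 Å for C2-C7 at the transition state, made without this reaction, came out 0.18 Å too long. The optimised saddle point itself has C8-C7 at 1.86 Å at the transition state and C2-C7 at 2.21 Å.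

B: And the hydrogen on its way from nitrogen to oxygen?

A: The set's spread is told by a 10th-percentile O6-H4 length of 1.07 Å at the transition states of the class, a median N4-H4 length of 1.08 Å and a 90th-percentile N4-H4 length of 1.46 Å. On the oxygen side, the class card's estimate of 1.57 Å for O6-H4 at the transition state, made without this reaction, came out 0.50 Å too long. On the nitrogen side, the class card's estimate of 1.08 Å for N4-H4 at the transition state, made without this reaction, came out 0.36 Å too short.

B: What are the computed values for this molecule?

A: Its saddle point shows O6-H4 at 1.07 Å at the transition state and N4-H4 at 1.44 Å.

B: How do the two bonds to H4 stand against one another in progress?

A: By bond order, N4-H4 and O6-H4 are about equally far along at the transition state.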